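The methoxycarbonyloxy member: `COC(=O)OC/[C:3]([CH2:4]OC(=O)OC)=[O+:9]/[O-:8]>>COC(=O)OC/[C:3](=[CH:4]/OC(=O)OC)[O:9][OH:8]`

The ethyl member: `CCC/[C:3]([CH2:4]CC)=[O+:9]/[O-:8]>>CCC/[C:3](=[CH:4]/CC)[O:9][OH:8]`

Read from left to right, both reactions drawn here are of one class: each is a 1,4-shift of a hydrogen from the syn alkyl group of a carbonyl oxide to its end oxygen.

What stays the same in the methoxycarbonyloxy member and the ethyl member is the reacting core. Each reactant is a carbonyl oxide: C3 is double-bonded to O9, which carries the formal positive charge, and O9 is bonded to the end oxygen O8, which carries the formal negative charge. C3 has two carbon arms, and one of them starts at C4, a methylene carbon that holds H4.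

The bond changes are common to both reactions. H4-O8 forms and H4-C4 breaks. C4-C3 rises to a double bond and C3-O9 drops to a single bond. O9 and O8 stay joined. Each product is a neutral alkene with a hydroperoxide on it: C3 bears O9, O9 bears O8, and O8 bears the former H4, while C4 keeps its remaining hydrogen.

Now the change. The varied group sits directly on C4, the carbon that loses H4 and becomes part of the new double bond. In the methoxycarbonyloxy member it is a methoxycarbonyloxy group, attached to C4 through an oxygen. In the ethyl member it is an ethyl group, attached through carbon. Note to self: each reactant is symmetric as drawn, so the second arm on C3 is also a methylene carbon carrying that member's group, two bonds away from C3's reacting neighbour O9.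

Each structure is the one optimised in the gas phase, with the solvent model added by a single-point calculation; the numbers compared are electronic energies at B3LYP-D3(BJ)/def2-SVP; which barrier is the lower is said only for gaps over 1.0 kcal/mol; either member's barrier starts from the reactant at its lowest located minimum.

The methoxycarbonyloxy member's barrier stands at 25.7 kcal/mol and the ethyl member's at 18.4 kcal/mol in the gas phase; the gap is 7.3 kcal/mol, and the lower barrier is the ethyl member's.

For the methoxycarbonyloxy member the barrier in a conductor-like polarizable continuum model of toluene is 26.7 kcal/mol, for the ethyl member it is 20.0 kcal/mol; between the two lies a gap of 6.7 kcal/mol, the ethyl member being the lower.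

With the change of medium the methoxycarbonyloxy member's barrier moves by +1.0 kcal/mol and the ethyl member's by +1.6 kcal/mol; the gap between the two, counted as the ethyl member's barrier less the methoxycarbonyloxy member's, changes from -7.3 kcal/mol to -6.7 kcal/mol, by 0.6 kcal/mol.

Among 82 counted pairs that 38 reactions of the class form, 1.1 kcal/mol is the median size of a barrier's move and 0.4 kcal/mol that of a gap's; eight of ten gaps move by 1.0 kcal/mol or less; the order that is called in the gas phase, in 54 pairs, stands in the conductor-like model of toluene in 48, is turned round in none and is too close to call in 6; the count takes in this pair too.

Should a further pair of this class come up, the gap in the conductor-like model of toluene is usually found within 1.0 kcal/mol of the gap in the gas phase; a single barrier is another matter: its median move, 1.1 kcal/mol, is at least twice the gap's, 0.4 kcal/mol; how true the continuum model is lies outside these numbers.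

Worked on this pair: a move of 0.6 kcal/mol, within the allowance of 1.0 kcal/mol; and the order stands: the lower barrier is the ethyl member's in the gas phase and in the conductor-like model of toluene.

How often such an estimate holds was counted on some computed cases of the class; for further cases it may hold less often.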